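Look at `CCS(=O)(=O)[N:2]=[S:3](CC)[CH2:1][CH3:9]>>[CH2:9]=[CH2:1].CCS(=O)(=O)[NH:2][S:3]CC` and name the bonds that have to be made and broken: H9-N2 forms, while H9-C9 and C1-S3 break. The step drawn here, read from left to right, is a syn elimination of a sulfilimine over five centres, the nitrogen taking the beta hydrogen, giving an alkene and a sulfenamide.

What do you have on the left? One molecule, `CC[S:3]([CH2:1][CH3:9])=[N:2]S(=O)(=O)CC`, the sulfilimine. Its sulfur, S3, has three neighbours: N2, C1 and the methylene carbon of a further ethyl group. Now take the ethyl group that reacts. C1 is its methylene carbon, bonded to S3 and bearing two hydrogens. C9 is its methyl carbon, bearing H9 and two further hydrogens. And what sits on N2? Beside S3 you find an ethylsulfonyl group, joined through its sulfur. The bond between nitrogen and S3 is drawn double on this side.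

What do you have on the right? Two molecules. One is `[CH2:9]=[CH2:1]`, ethene, built from C9 and C1, each bearing two hydrogens. C9-C1 rises to a double bond. The other is `CC[S:3][NH:2]S(=O)(=O)CC`, the sulfenamide. How many neighbours does S3 have there? Two: N2 and the methylene carbon of its ethyl group. N2 has three: S3, the former H9 and the sulfonyl sulfur. The bond between nitrogen and S3 is drawn single on this side.

The geometries come from B3LYP-D3(BJ)/def2-SVP and stay the same at both levels; all energies are electronic energies in the gas phase; by reaction energy is meant the difference between the separate, relaxed molecules of the two sides. From B3LYP/def2-SVP to B3LYP-D3(BJ)/def2-SVP this step's reaction energy goes from -6.5 kcal/mol to -0.9 kcal/mol; the shift is +5.6 kcal/mol. Within the class, over 95 counted steps, shifts run from +5.5 kcal/mol to +9.0 kcal/mol in eight cases of ten, with a median of +6.2 kcal/mol; this step, one of those counted, lies inside that span. On a further step of the class, add 6.2 kcal/mol to its reaction energy at B3LYP/def2-SVP to estimate the one at B3LYP-D3(BJ)/def2-SVP, allowing 2.8 kcal/mol, that span's farthest reach from its median; such a margin covers the move from one level to the other and says nothing of the error left at the second. Applied to this step, the rule turns -6.5 kcal/mol into -0.3 kcal/mol (plus 6.2 kcal/mol), against -0.9 kcal/mol at B3LYP-D3(BJ)/def2-SVP, a gap of 0.6 kcal/mol, inside the margin; if the 6.2 kcal/mol is left out, the gap comes to 5.6 kcal/mol. This step's reaction energy is better taken from ωB97M-V/def2-TZVP, which on the same geometries gives +4.4 kcal/mol. In electronic energy the step is therefore uphill, not downhill.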